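`C[C:5](=O)[O:7]/[CH:4]=[N:3]/C1OCCO1>>C[C:5](=O)[N:3](C1OCCO1)[CH:4]=[O:7]`

`C[C:5](=O)[O:7]/[CH:4]=[N:3]/c1ccccc1>>C[C:5](=O)[N:3](c1ccccc1)[CH:4]=[O:7]`

The two reactions shown share their class: either one, taken from left to right as drawn, is a Mumm rearrangement.

The 1,3-dioxolan-2-yl member and the phenyl member share the same four reacting atoms, N3, C4, C5 and O7, and the same change among them. On the left-hand side of each stands an open chain: the carbonyl carbon C5, bearing a methyl group, is bonded to O7, O7 is bonded to C4, and C4 is doubly bonded to N3. On the right-hand side of each, N3 carries both carbonyl carbons, C5 as part of an acetyl group and C4 as part of a formyl group. N3-C5 forms, and O7-C5 breaks. C4-O7 rises to a double bond, and C4-N3 drops to a single bond.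

The one group that is changed sits on N3. In the 1,3-dioxolan-2-yl member it is a saturated five-membered ring with two oxygens, joined to N3 through the carbon between those oxygens. In the phenyl member it is a benzene ring, joined to N3 through a ring carbon. On the left-hand side this group stands on N3, with C4 as the neighbouring chain atom, and O7 and C5 lie further off. On the right-hand side it stands on N3 again, now with C4 and C5 as neighbours, and O7 lies further off on C4.

Lower means more negative or less positive, and a lower member is named only where the two differ by more than 1.0 kcal/mol; the structures of reactants and products were optimised once, in the gas phase, and both media use them; one definition serves both members: right-hand side less left-hand side, taken between the reactant and the product, each at its lowest located minimum; the level B3LYP-D3(BJ)/def2-SVP and electronic energy are common to the four reaction energies.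

In the gas phase the 1,3-dioxolan-2-yl member shows a reaction energy of -15.4 kcal/mol, the phenyl member one of -17.5 kcal/mol: a difference of 2.1 kcal/mol, and the phenyl member lies lower.

For the reaction energy in a conductor-like polarizable continuum model of acetonitrile the calculation returns -14.0 kcal/mol for the 1,3-dioxolan-2-yl member and -19.4 kcal/mol for the phenyl member; the two differ by 5.4 kcal/mol, with the phenyl member the lower.

The difference, the phenyl member's reaction energy less the 1,3-dioxolan-2-yl member's, is itself a reaction energy: that of a formal exchange, the phenyl member's reaction run forwards and the 1,3-dioxolan-2-yl member's run backwards.

Between the gas phase and the conductor-like model of acetonitrile the shifts in reaction energy are +1.4 kcal/mol for the 1,3-dioxolan-2-yl member, -1.9 kcal/mol for the phenyl member; the difference between the two changes by 3.3 kcal/mol, from -2.1 kcal/mol to -5.4 kcal/mol.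

From 117 reactions of this class 141 pairs were formed and counted: a pair's difference changes by a median of 0.7 kcal/mol, against 0.9 kcal/mol for a reaction energy alone, both as sizes; in eight pairs out of ten the change is 1.1 kcal/mol or less; of 100 pairs with a lower member in the gas phase, that member is still the lower in the conductor-like model of acetonitrile in 96, the other one in none, and the call is too close in 4; the pairs counted for the class include this pair.

Given a further pair from this class, the difference in the gas phase serves as the estimate in the conductor-like model of acetonitrile, to within 1.1 kcal/mol eight times out of ten; of the 100 ranked pairs the ranking survives in 96; single reaction energies are shifted more, but less than twice as much: 0.9 kcal/mol against 0.7 kcal/mol in the median; whether the continuum model is right in itself, these counts do not say.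

This pair's own difference changes by 3.3 kcal/mol between the two settings, outside the rule's 1.1 kcal/mol; in the gas phase as in the conductor-like model of acetonitrile, the lower reaction energy belongs to the phenyl member.

How often such an estimate holds was counted on some computed cases of the class; for further cases it may hold less often.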